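I start with the step as drawn: `c1(F)c(Cn2cc(/[CH:2]=[CH:6]/C(O)=O)c3ccccc23)cccc1.[cH:5]1[cH:4]o[cH:1][cH:9]1>>O1[C@@H:4]2[CH:5]=[CH:9][C@H:1]1[C@@H:6](C(=O)O)[C@@H:2]2c1c2ccccc2n(Cc2c(cccc2)F)c1`. The forecaster's first thought was that the furan would make a poor diene. It reasoned that the ring would give up its stabilisation on reaction. As drawn, the step is a Diels-Alder reaction. The forecaster was shown the structures, the bonds that change, the method and what was asked, and no number.

I read the atoms myself before going on. C2 and C6 are the two alkene carbons of the substrate. C2 carries the indole ring. C6 carries the carboxylic acid group. C4 and C1 are the two furan carbons bonded to the ring oxygen. Two bonds form: C2-C4 and C6-C1. In the product that oxygen bridges C4 and C1. The C2-C6 double bond becomes a single bond, and C5-C9 is the one carbon-carbon double bond left in the former furan ring.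

Now back to the forecaster's argument on the barrier. The forecaster judged the substrate to be only modestly activated. It reasoned that the acid group would withdraw electron density. It also reasoned that the indole at C2 would push density through the double bond toward that group, and that this would make the alkene a weaker acceptor. The forecaster expected the conjugation between indole, alkene and acid to be lost as C2 and C6 pyramidalise. The forecaster thought all of this would raise the barrier. It expected contact between the indole ring and the furan to recover some of that cost. It guessed one value for the barrier from all of this.

The forecaster expected both new bonds to form in one step but unequally. It reasoned that charge would flow from the furan to the acceptor. It judged C2 to be the electrophilic end because C2 stands remote from the acid group. It expected negative charge to develop next to the acid at C6. It argued that the large indole on C2 and its donation into that carbon would oppose this. The forecaster concluded that the difference between the bonds should be moderate. It expected C2-C4 to be the shorter bond at the saddle point and C6-C1 the longer one. It guessed a length for each.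

I have its reasoning. Now I commit to the calculation, and I ask about energy.

A neural network potential named OrbMol v2 provided coordinates and energies. The potential was trained to match ωB97M-V/def2-TZVPD. Energies and geometries both carry a correction from a small network trained on similar steps at the potential's target DFT level. The zero is the separated molecules, in gas-phase electronic energy.

How high is the step? The calculation arrives at an activation barrier of 20.0 kcal/mol. The blind guess of 23.0 kcal/mol for the barrier lies 3.0 kcal/mol over the calculated value. Across the whole step stands a -9.5 kcal/mol reaction energy between the separate, relaxed molecules of both sides. A single starting conformer stands behind the barrier.

GFN2-xTB provided both the charges and the Wiberg bond orders. With that fixed, I look at the saddle point bond by bond. The alkene carbons show a bond order of 1.36 for C6-C2 in the transition structure. Around the furan ring I read a bond order of 1.29 for C4-C5, a bond order of 1.56 for C5-C9 and a bond order of 1.31 for C9-C1.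

I turn to the product for the new bonds. There I find C2-C4 at 1.56 Å at the product end and a C6-C1 distance of 1.57 Å at the end of the path.

Now the saddle point for those same two bonds. The bond at the indole-bearing carbon shows a bond order of 0.42 for C2-C4 at the transition state and a C2-C4 distance of 2.03 Å at the transition state. The forecast of 2.12 Å for C2-C4 is 0.09 Å longer than the calculated value. The bond at the acid-bearing carbon shows a bond order of 0.33 for C6-C1 and a C6-C1 distance of 2.17 Å at the saddle point. The guess of 2.30 Å for C6-C1 is 0.13 Å longer than the calculated value. The carbonyl group on the alkene lies under the diene (endo), and the other approach is not told here.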